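`C=C[N:7]=[N+:6]=[N-:4].N#C[C:8](C#N)=[CH2:9]>>C=C[N:7]1[N:6]=[N:4][CH2:9][C:8]1(C#N)C#N`

`CC[N:7]=[N+:6]=[N-:4].N#C[C:8](C#N)=[CH2:9]>>CC[N:7]1[N:6]=[N:4][CH2:9][C:8]1(C#N)C#N`

Taken from left to right as drawn, each of the two reactions is a 1,3-dipolar cycloaddition of an azide to an alkene.

The vinyl member and the ethyl member share the same alkene on the left-hand side: its C8 carries two cyano groups and is double-bonded to C9, a methylene end. Beside this alkene stands, in each member, an azide, a chain of the three nitrogen atoms N7, N6 and N4, with a formal positive charge on N6 and a formal negative charge on N4. On the right-hand side each member has one neutral molecule, with a five-membered ring that runs from N7 through N6, N4, C9 and C8 and closes back on N7. Two bonds form in both members: N7-C8 and N4-C9. No bond between these atoms is broken as drawn; N7-N6 and C8-C9 each drop to a single bond. The one group that is changed is a vinyl group in the vinyl member and an ethyl group in the ethyl member. On the left-hand side it stands on N7, at the end of the azide chain; on the right-hand side it stands on N7 again, now the ring nitrogen bonded to C8. On both sides, then, the group sits directly on an atom whose bonds change.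

Reactants and products keep the structures optimised at B3LYP-D3(BJ)/def2-SVP, at whichever level their energy is computed; reaction energies are ranked with their signs, the more negative being the lower, and not ranked at 1.0 kcal/mol or less apart; for both members the reaction energy is taken between the separate, relaxed molecules of the two sides, right-hand side less left-hand side; what is compared throughout is the electronic reaction energy in the gas phase. The reaction energies at B3LYP-D3(BJ)/def2-SVP are -18.5 kcal/mol (the vinyl member) and -19.7 kcal/mol (the ethyl member); the ethyl member's reaction energy is the lower of the two, by 1.2 kcal/mol. The vinyl member has a reaction energy of -22.4 kcal/mol at ωB97M-V/def2-TZVP, the ethyl member one of -24.1 kcal/mol, so that the ethyl member lies 1.7 kcal/mol lower. The difference, the ethyl member's reaction energy less the vinyl member's, is itself a reaction energy: that of a formal exchange, the ethyl member's reaction run forwards and the vinyl member's run backwards. From B3LYP-D3(BJ)/def2-SVP to ωB97M-V/def2-TZVP, -3.9 kcal/mol is the shift of the vinyl member's reaction energy and -4.4 kcal/mol that of the ethyl member's; the difference between the two changes by 0.5 kcal/mol, from -1.2 kcal/mol to -1.7 kcal/mol. For 837 counted pairs from 758 reactions of the class, this change of level shifts a reaction energy by 2.8 kcal/mol and the difference within a pair by 0.4 kcal/mol, median sizes; in eight pairs out of ten the difference changes by at most 1.0 kcal/mol; of 574 pairs with a lower member at B3LYP-D3(BJ)/def2-SVP, that member is still the lower at ωB97M-V/def2-TZVP in 482, the other one in 3, and the call is too close in 89; this pair was itself counted for the class. If a further pair from the class is to be judged, the difference at B3LYP-D3(BJ)/def2-SVP serves as the estimate at ωB97M-V/def2-TZVP, to within 1.0 kcal/mol eight times out of ten; in 482 of the 574 ranked pairs the lower member stays the same; for a single reaction energy the median shift is 2.8 kcal/mol: at least twice a difference's 0.4 kcal/mol; the counts compare one setting with the other and give no verdict on either level. For this pair the rule is off by 0.5 kcal/mol, a miss within the 1.0 kcal/mol that covers eight pairs in ten; the ranking is the same both times: the ethyl member lies lower at B3LYP-D3(BJ)/def2-SVP and at ωB97M-V/def2-TZVP.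

How often such an estimate holds was counted on some computed cases of the class; for further cases it may hold less often.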